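How high is the barrier when the acetyl group of this amidine passes from one nitrogen to the other?

Start with the groups around the reacting atoms in the reaction as drawn, `CC/[N:5]=[C:6](\C)[N:7](C(C)C)[C:8](C)=O>>CC[N:5](/[C:6](C)=[N:7]/C(C)C)[C:8](C)=O`. N5 bears an ethyl group and is joined to C6 by a double bond. C6 carries a methyl group and stands between the two nitrogens. N7 bears an isopropyl group and the acetyl group, whose carbonyl carbon is C8; this carbon carries a methyl group and a doubly bonded oxygen. As drawn, from left to right, this step is a 1,3-shift of an acyl group between the two nitrogens of an amidine. The carbon C8 leaves N7 for N5: C8-N7 breaks and C8-N5 forms. At C6, C6-N5 drops to a single bond and N7-C6 rises to a double bond. In the product, N5 bears the ethyl group and the acetyl group, and N7 bears the isopropyl group alone.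

Barriers from the reactant at its lowest located minimum, in electronic energy, in the gas phase, on geometries optimised at B3LYP-D3(BJ)/def2-SVP. This step's barrier reads 27.0 kcal/mol at B3LYP-D3(BJ)/def2-SVP and 27.3 kcal/mol at B3LYP-D3(BJ)/def2-TZVP, a move by +0.3 kcal/mol. The class's own record, 76 steps computed alike: a median move of +0.2 kcal/mol, eight of ten from -0.5 kcal/mol to +1.0 kcal/mol: this step lies inside that span. A small median move, +0.2 kcal/mol: the allowance is what to mind; for a next step of this class computed alike, add the class's median to its barrier at B3LYP-D3(BJ)/def2-SVP and allow 0.8 kcal/mol either way for the barrier at B3LYP-D3(BJ)/def2-TZVP: the sum lay that near in eight of ten or more of the steps counted. Left as it stands, this step's 27.0 kcal/mol at B3LYP-D3(BJ)/def2-SVP lies 0.3 kcal/mol from its barrier at B3LYP-D3(BJ)/def2-TZVP; the sum with the median, 27.2 kcal/mol, is 0.1 kcal/mol off, within the allowance. This step is itself among the 76 steps counted.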